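Start with the bonds to make and break, labelled on `O=c1o[cH:9][cH:4][cH:5][c:7]1C(F)(F)F.c1coc([C:6]#[CH:3])n1>>O=C1O[C@@H:9]2[CH:4]=[CH:5][C@@:7]1(C(F)(F)F)[C:6](c1ncco1)=[CH:3]2`. The step drawn here, read from left to right, is a Diels-Alder reaction of a 2-pyrone with an alkyne. Two bonds form, C7-C6 and C9-C3, and no bond breaks outright. The pyrone is a six-membered ring made of the carbonyl carbon, the ring oxygen, C9, C4, C5 and C7. C9 is bonded to the ring oxygen and carries one hydrogen. C7 is bonded to the carbonyl carbon and carries the trifluoromethyl group. C4 and C5 carry one hydrogen each. In the alkyne, C3 is the terminal carbon with one hydrogen, and C6 carries an oxazole ring, attached through the ring carbon that stands between oxygen and nitrogen. The drawing fixes the pairing: C6, the substituted alkyne carbon, bonds to C7, and C3, the carbon with the hydrogen, bonds to C9. Inside the pyrone, C7-C5 and C4-C9 each drop to a single bond, and C5-C4 rises to a double bond. C6-C3 drops from a triple to a double bond. In the product, C7 has four carbon neighbours: the carbonyl carbon, C5, C6 and the trifluoromethyl carbon. C7 and C9 are the two bridgeheads, joined by three bridges: C5 and C4; C6 and C3; the carbonyl carbon and the ring oxygen. The product is drawn with a defined configuration at C7 and C9. Each barrier stands above the separated molecules; barriers are told in electronic energy, at B3LYP-D3(BJ)/def2-SVP; nothing was optimised in a solvent model: the gas-phase geometries are kept, and the energy in such a model is computed on them as they are. This step has a barrier of 16.3 kcal/mol in the gas phase and one of 16.5 kcal/mol in a conductor-like polarizable continuum model of toluene, a shift of +0.2 kcal/mol with the change of medium. Taking the 389 counted steps of the class together, this change of medium moves the barrier by +0.7 kcal/mol in the median; +0.3 kcal/mol to +1.2 kcal/mol covers eight of ten steps; this step is one of the counted; it lies below that span. As for a further step of this class, the barrier in the conductor-like model of toluene is estimated as the one in the gas phase plus 0.7 kcal/mol; that estimate has a margin of 0.5 kcal/mol (so far does the span reach from its median); what the margin covers is the shift's spread among the counted steps, not a model's error; at 0.5 kcal/mol the margin is over half of the median's 0.7 kcal/mol: the rule says which way the barrier shifts rather than how far. Carried out on this step, the rule gives 16.3 kcal/mol plus 0.7 kcal/mol, that is 17.0 kcal/mol, and the calculation in the conductor-like model of toluene has 16.5 kcal/mol; the two lie 0.5 kcal/mol apart, inside the margin; with nothing added the gap would be 0.2 kcal/mol: on this step the rule does worse than leaving the barrier as it is; a step past the span's end nearer the median may still be inside the margin, which goes by the longer side. B3LYP-D3(BJ)/def2-SVP puts this step's gas-phase barrier too low: on the same geometries ωB97M-V/def2-TZVP gives 24.4 kcal/mol.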